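An imine and a primary amide sit in one molecule, linked by a single methylene carbon, and the reacting atoms are those of their two double bonds: `C/[CH:5]=[N:8]/C[C:3](N)=[O:4]>>C[C@@H:5]1[O:4][C@@:3]2(N)C[N:8]21`. The bonds that change in this step: a carbon-nitrogen bond forms, a carbon-oxygen bond forms, a carbon-nitrogen double bond becomes a single bond and a carbon-oxygen double bond becomes a single bond; the members of its class, steps that start from one molecule, drawn from two public data sets and recomputed here, share this pattern. Membership goes by the changing bonds and by which of them share an atom, not by what else the molecule bears; the largest member has 8 non-hydrogen atoms.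

In the reactant `C/[CH:5]=[N:8]/C[C:3](N)=[O:4]`, C5 is the imine carbon and bears a methyl group and one hydrogen. N8, its double-bonded partner, carries the methylene carbon as its one other substituent and has no hydrogen. C3, on the other side of that methylene carbon, is the carbonyl carbon; it bears the amino group and is double-bonded to O4. The new C3-N8 bond joins the imine nitrogen to the carbonyl carbon, and the new C5-O4 bond joins the carbonyl oxygen to the imine carbon. C5-N8 drops to a single bond and C3-O4 drops to a single bond. The product `C[C@@H:5]1[O:4][C@@:3]2(N)C[N:8]12` is a fused bicycle: a four-membered ring of C3, O4, C5 and N8 shares the C3-N8 bond with a three-membered ring of C3, N8 and the methylene carbon. C3 now bears O4, N8, the amino group and the methylene carbon, C5 bears O4, N8, the methyl group and its hydrogen, and N8 bears three single bonds.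

The geometries come from B3LYP-D3(BJ)/def2-SVP; the barriers, electronic energies in the gas phase, count from the minimum at the reactant end of the path. The barrier of this step: 55.0 kcal/mol at B3LYP-D3(BJ)/def2-SVP; 51.7 kcal/mol at ωB97M-V/def2-TZVP; the move, -3.3 kcal/mol. Among the 36 steps of its class computed alike the median move is -4.5 kcal/mol; between -8.3 kcal/mol and -3.0 kcal/mol lie eight of ten: this step lies inside that span. For a next step computed alike expect the barrier at ωB97M-V/def2-TZVP within 3.8 kcal/mol of its barrier at B3LYP-D3(BJ)/def2-SVP plus the class's median: of the steps counted, eight of ten or more bear that out. This step itself: 55.0 kcal/mol at B3LYP-D3(BJ)/def2-SVP against 51.7 kcal/mol at ωB97M-V/def2-TZVP, 3.3 kcal/mol apart; with the median added 50.5 kcal/mol, 1.2 kcal/mol apart: within the allowance. The 36 steps counted include this step.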